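The bonds to be made and broken can be read from the labels in this drawing: `CC(C)(C)OC(=O)[CH:6]=[N+:7]=[N-:2].Br[C:4]#[CH:3]>>CC(C)(C)OC(=O)[C@@H:6]1[N:7]=[N:2][C:4](Br)=[CH:3]1`. The step drawn here, read from left to right, is a 1,3-dipolar cycloaddition of a diazo compound to an alkyne. Two bonds form: C6-C3 joins the diazo carbon to the alkyne carbon that carries hydrogen, and N2-C4 joins the end nitrogen to the alkyne carbon that carries bromine. Nothing has to break outright; C3-C4, the triple bond of the alkyne, drops to a double bond, and C6-N7 drops to a single bond. The diazo compound `CC(C)(C)OC(=O)[CH:6]=[N+:7]=[N-:2]` is the tert-butyl ester of diazoacetic acid: C6 bears one hydrogen and the ester group, N7 bears the formal positive charge, and N2 bears the formal negative charge. The alkyne `[CH:3]#[C:4]Br` is bromoacetylene. The product `CC(C)(C)OC(=O)[C@H:6]1[CH:3]=[C:4](Br)[N:2]=[N:7]1` has no formal charges and contains a ring of five atoms: C6, N7, N2, C4 and C3. C6 is a stereocentre in the product as drawn. A barrier is counted from the separated molecules; all barriers rest on electronic energies from B3LYP-D3(BJ)/def2-SVP; no structure was relaxed in a solvent model: each such model acts on the gas-phase geometries as they are. In a conductor-like polarizable continuum model of acetonitrile this step's barrier is 15.9 kcal/mol; in the SMD (solvation model based on density) continuum model of acetonitrile it is 14.3 kcal/mol, and the shift is -1.6 kcal/mol. Looking at all 520 counted steps of this class, the shifts centre on a median of -0.8 kcal/mol, with eight of ten inside -1.3 kcal/mol to -0.2 kcal/mol; this step, itself counted, lies below that span. Should a further step of the class come up, the barrier in the conductor-like model of acetonitrile less 0.8 kcal/mol serves as the estimate of the one in the SMD model of acetonitrile, in most cases within 0.6 kcal/mol, the span's greatest distance from the median; that margin is on the change of model alone; more than half of the median shift is margin here (0.6 kcal/mol of 0.8 kcal/mol): the direction carries to a further step, the size much less so. Taking this step as the case, 15.9 kcal/mol less 0.8 kcal/mol is 15.1 kcal/mol, while the SMD model of acetonitrile gives 14.3 kcal/mol, a distance of 0.8 kcal/mol, outside the margin; the barrier in the conductor-like model of acetonitrile, left as it is, lies 1.6 kcal/mol from the value computed in the SMD model of acetonitrile.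

How often such an estimate holds was counted on some computed cases of the class; for further cases it may hold less often.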